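Look at what sits on the reacting atoms before anything else. In `C/[N+:7]([CH2-:1])=[CH:8]\C` the carbon C1 is a bare methylene end, the carbon C8 carries a methyl group and a hydrogen, and N7 between them carries a methyl group of its own. In `CC[C:4]#[C:5]C` the two alkyne carbons are C4, with an ethyl group, and C5, with a methyl group. What can these partners do? Each end of the first molecule can bond to either alkyne carbon, and that gives you two pairings.

Path 1 is `C/[N+:7]([CH2-:1])=[CH:8]\C.CC[C:4]#[C:5]C>>CC[C:4]1=[C:5](C)[C@H:8](C)[N:7](C)[CH2:1]1`. Here C8-C5 forms and C1-C4 forms, and the ring of `CCC1=C(C)[C@H](C)N(C)C1` closes. Path 2 is `C/[N+:7]([CH2-:1])=[CH:8]\C.CC[C:4]#[C:5]C>>CC[C:4]1=[C:5](C)[CH2:1][N:7](C)[C@H:8]1C`. Here C8-C4 forms and C1-C5 forms, and the ring of `CC[C:4]1=[C:5](C)[CH2:1][N:7](C)[C@H:8]1C` closes. Count the ring atoms in either product and you reach five. On both paths C8-N7 drops to a single bond and C4-C5 drops from a triple to a double bond.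

What would you expect from the groups alone? The forecaster reasoned that ethyl and methyl would act almost alike on the alkyne carbons. The forecaster judged that the choice would then rest on the size of the groups at the two forming bonds. It expected path 2 to bring the methyl-bearing C8 onto the ethyl-bearing C4, and it expected the small methylene end to face the small methyl end. The forecaster thought that pairing the two substituted ends would be the less favourable arrangement. The forecaster expected that path 1 would have the lower barrier.

The level is ωB97M-V/def2-TZVP//B3LYP-D3(BJ)/def2-SVP in the gas phase, the energies are given in electronic energy and a barrier is counted from the separated molecules, unless something else is named. On the barriers of the two paths, the blind forecast that path 1 would have the lower barrier does not hold: the barrier in electronic energy above the separated molecules at ωB97M-V/def2-TZVP//B3LYP-D3(BJ)/def2-SVP in the gas phase on path 2, 1.2 kcal/mol, and that on path 1, 1.2 kcal/mol, are about the same.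

Now walk along each path to its saddle point. At both transition states the reacting atoms form a ring of five atoms. How long are the forming bonds there? In the calculation, C8-C5 at the transition state of path 1, 2.58 Å, is longer than C1-C4, 2.50 Å. Over on the other path, C8-C4 at the transition state of path 2, 2.56 Å, is longer than C1-C5, 2.52 Å.

Lengths alone leave open how far each bond has come. The bond orders are of Wiberg's kind, in the IAO basis, at B3LYP-D3(BJ)/def2-SVP. Measured that way, C1-C4 and C8-C5 are about equally far along at the transition state of path 1, and at the transition state of path 2, C1-C5 and C8-C4 are about equally far along. Where does the saddle point sit along each path? The transition state is early in both paths. Set side by side, the two paths are about the same in the mean share of their change in bond order that the two forming bonds have made and the synchronicity, all at the transition state.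

Now put the two barriers next to each other. In the calculation, the barrier in electronic energy above the separated molecules at ωB97M-V/def2-TZVP//B3LYP-D3(BJ)/def2-SVP in the gas phase of path 1 and that of path 2 lie 0.0 kcal/mol apart, which counts as about the same. Path 2 and path 1 lie too close to name a winner.

Then look at the products you drew at the start. The reaction energy in electronic energy between the separate, relaxed molecules of the two sides at ωB97M-V/def2-TZVP//B3LYP-D3(BJ)/def2-SVP in the gas phase on path 2, -89.7 kcal/mol, and that on path 1, -89.6 kcal/mol, are about the same.

One more pair of barriers comes with the geometries themselves. The barrier in electronic energy above the separated molecules at B3LYP-D3(BJ)/def2-SVP in the gas phase on path 2, -1.0 kcal/mol, and that on path 1, -1.0 kcal/mol, are about the same.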